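Student: These two molecules can line up in two ways, so how do I reason from the structures to what separates the two rings?

Tutor: On the path with the lower barrier, does the carbon of the triple bond that carries the methyl group end up bonded to carbon or to oxygen?

Start by reading what is drawn. The first molecule is `COc1cccc(/[CH:1]=[N+:8](/C)[O-:4])c1`. A methoxyphenyl ring carries C1, and C1 is doubly bonded to N8. N8 has a positive formal charge and carries a methyl group and O4, and O4 has a negative formal charge. The second molecule is `C[C:9]#[CH:7]`. C9 carries the methyl group, C7 carries hydrogen, and a triple bond joins the two.

C1 and O4 are the atoms that take new bonds on the first molecule, C9 and C7 on the second, and there are two ways to pair them. On the substituted carbon at carbon path, C9 goes to C1: `COc1cccc(/[CH:1]=[N+:8](/C)[O-:4])c1.C[C:9]#[CH:7]>>COc1cccc([C@@H:1]2[N:8](C)[O:4][CH:7]=[C:9]2C)c1`. Here C1-C9 and O4-C7 form. On the substituted carbon at oxygen path, C9 goes to O4: `COc1cccc(/[CH:1]=[N+:8](/C)[O-:4])c1.C[C:9]#[CH:7]>>COc1cccc([C@H:1]2[N:8](C)[O:4][C:9](C)=[CH:7]2)c1`. Here C1-C7 and O4-C9 form. Each product has a five-membered ring of C1, N8, O4, C7 and C9, so the products differ in the neighbour of C9: C1 in the one, O4 in the other. In both, C1-N8 drops to a single bond, and C9-C7 drops to a double bond.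

Three questions are open. How long are the forming bonds at each transition state? How far have they come? How high is each barrier?

Take the substituted carbon at carbon path. At its saddle point the reacting atoms form a ring of five atoms, and the optimised structure has lengths of 2.23 Å for C1-C9 and 2.03 Å for O4-C7 at the transition state of the substituted carbon at carbon path. To speak of how far a bond has come, we need a yardstick: bond orders are Wiberg bond orders in the IAO basis, at B3LYP-D3(BJ)/def2-SVP. On this measure, O4-C7 and C1-C9 are about equally far along at the transition state of the substituted carbon at carbon path.

Now the substituted carbon at oxygen path, where the reacting atoms again form a ring of five atoms. Its saddle point has lengths of 2.17 Å for C1-C7 and 2.11 Å for O4-C9 at the transition state of the substituted carbon at oxygen path.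

Next comes the height of each barrier. Here the level is ωB97M-V/def2-TZVP//B3LYP-D3(BJ)/def2-SVP in the gas phase, energies are told in electronic energy and a barrier is measured from the separated molecules, save where something else is named. With both saddle points in hand, from the substituted carbon at carbon path to the substituted carbon at oxygen path the barrier in electronic energy above the separated molecules at ωB97M-V/def2-TZVP//B3LYP-D3(BJ)/def2-SVP in the gas phase goes down by 2.9 kcal/mol, from 18.8 kcal/mol to 15.9 kcal/mol. On the pairing of the atoms, the substituted carbon at oxygen path is favoured over the substituted carbon at carbon path, of the paths computed.

What about the products at the end of each path? The reaction energy in electronic energy between the separate, relaxed molecules of the two sides at ωB97M-V/def2-TZVP//B3LYP-D3(BJ)/def2-SVP in the gas phase on the substituted carbon at oxygen path, -46.9 kcal/mol, is lower than that on the substituted carbon at carbon path, -44.5 kcal/mol.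

Do the transition states differ in how far the forming bonds have come overall? The mean share of their change in bond order that the two forming bonds have made at the transition state of the substituted carbon at carbon path, 33%, and that at the transition state of the substituted carbon at oxygen path, 33%, are about the same.

And how evenly do the two bonds form on each path? The synchronicity at the transition state of the substituted carbon at oxygen path, 0.91, is smaller than that at the transition state of the substituted carbon at carbon path, 0.99.

Where do the saddle points stand on the way from the separate molecules to the ring? The transition state is early in both paths.

One more pair of barriers comes from the method that supplied the geometries, and you can judge for yourself how far the gap hangs on the method. The barrier in electronic energy above the separated molecules at B3LYP-D3(BJ)/def2-SVP in the gas phase on the substituted carbon at carbon path, 14.7 kcal/mol, is higher than that on the substituted carbon at oxygen path, 12.0 kcal/mol.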